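`C1(CC1)c1[nH][c:5]([c:4](-[c:9]2[cH:1]c(cc[c:6]2[Cl:2])Cl)[n:8]1)-[c:3]1[cH:10]cnc(NCCN2CCNC2=O)n1`

The groups flanking C4-C9 are where your question about spinning the chlorinated phenyl ring begins, and this is the molecule: `C1(CC1)c1[nH][c:5]([c:4](-[c:9]2[cH:1]c(cc[c:6]2[Cl:2])Cl)[n:8]1)-[c:3]1[cH:10]cnc(NCCN2CCNC2=O)n1`. The source of both energies and geometries is the neural network potential OrbMol v2. Take the imidazole ring as the first partner: it holds C4, and through C5 it carries a pyrimidine, joined at C3, with H10 on the pyrimidine carbon beside C3. The phenyl ring is the other partner: it holds C9, with H1 on C1, Cl2 on C6, and a further chlorine on the carbon past C1. Next to the axis, N8 is bare, C5 bears an aryl ring, C1 bears a hydrogen and C6 bears a chlorine. The step is a biaryl-type turn through the plane. In the flat form C5 lines up with C1, and N8 with C6.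

The drawing leaves several things open. How far from level do the rings stand at each stopping point? Which contacts get tight as the rings pass each other? Does the bond itself or the angle at C9 give way? Does anything else move along? What does the whole passage cost, and do its ends differ?

Take the shape first. At the saddle point the angle between the two ring planes comes to 16°; it is about 65° in the first minimum and about 75° in the second minimum. The torsion C5-C4-C9-C6 is 160° at the saddle point. Now look at both edges of the passing rings. Where C5 passes C1, H10···H1 closes to 2.05 Å at the saddle. Where N8 passes C6, the nearest approach is N8···Cl2 at 2.89 Å. Next comes the frame around the turning bond. C4-C9 stays at 1.48 Å throughout. In the first minimum the angle C4-C9-C1 is 119°, at the saddle point 119°, in the second minimum 120°. A turn about C3-C5 comes with the motion.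

Back to your question, then. Values are gas-phase electronic energy, measured from the first minimum, if nothing else is said. Getting the ring across takes a 12.6 kcal/mol barrier in electronic energy. A single initial conformer stands behind the barrier. Counting thermal motion, the same passage carries 14.1 kcal/mol as the free energy of activation at 298 K (low modes after Grimme). The potential imitates ωB97M-V with def2-TZVPD. End minus start comes to 0.8 kcal/mol in electronic energy, and the two count as level. In free energy at 298 K the end lies at 0.4 kcal/mol against the start. A second flat form, C5 beside C6, was left out.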